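`C[C@:5]12[C@@H]([N+](=O)[O-])[C@H](C3CC3)[C@H:6]([N:3]=[N:1]1)[N:4]=[N:2]2`

Which bonds change when this bicyclic compound loses dinitrogen, and how high is the barrier?

Take the reacting carbons first: C5 carries a methyl group and C6 carries a hydrogen, while the carbon next to C5 bears the nitro group and the carbon next to C6 bears the cyclopropyl group, in the reaction as drawn: `C[C@:5]12[C@@H]([N+](=O)[O-])[C@H](C3CC3)[C@H:6]([N:3]=[N:1]1)[N:4]=[N:2]2>>C[C:5]1=[N:1][N:3]=[CH:6][C@@H](C2CC2)[C@@H]1[N+](=O)[O-].[N:4]#[N:2]`.

The step drawn here, read from left to right, is a retro-Diels-Alder loss of dinitrogen from the bicyclic adduct of an azine and an alkene.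

Three bridges of two atoms each join C5 to C6 in the reactant `C[C@:5]12[N:1]=[N:3][C@H:6]([N:4]=[N:2]1)[C@@H](C1CC1)[C@@H]2[N+](=O)[O-]`: the two carbons just named, N1 and N3 joined by a double bond, and N2 and N4 joined by a double bond. Any two of these bridges close a six-membered ring. The step breaks two bonds, C5-N2 and N4-C6. These are the two links that hold the bridge of N2 and N4 in place, and that pair of atoms leaves as dinitrogen, `[N:4]#[N:2]`, with a triple bond in N2-N4. The ring left behind, `C[C:5]1=[N:1][N:3]=[CH:6][C@@H](C2CC2)[C@@H]1[N+](=O)[O-]`, is six-membered. In it C5-N1 rises to a double bond, C6-N3 rises to a double bond and N3-N1 drops to a single bond, so C5 and C6 each now bear a double bond to nitrogen.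

Electronic energies in the gas phase, barriers from the reactant at its lowest located minimum; both levels on geometries from B3LYP-D3(BJ)/def2-SVP. This step's barrier reads 8.7 kcal/mol at B3LYP-D3(BJ)/def2-SVP and 7.6 kcal/mol at B3LYP-D3(BJ)/def2-TZVP, a move by -1.1 kcal/mol. Eight of ten of the 376 steps of its class computed alike show a move between -1.5 kcal/mol and -1.1 kcal/mol, with a median of -1.3 kcal/mol: this step lies at the upper edge of that span. In eight of ten or more of these steps the class's median, added to the barrier at B3LYP-D3(BJ)/def2-SVP, gave the barrier at B3LYP-D3(BJ)/def2-TZVP to within 0.2 kcal/mol: on a next step of the class computed alike allow for that much. Two distances for this step: 1.1 kcal/mol between its barriers at B3LYP-D3(BJ)/def2-SVP and at B3LYP-D3(BJ)/def2-TZVP as they stand, 0.2 kcal/mol once the median is added (7.4 kcal/mol): the latter is within the allowance. None of the 376 steps counted is this step.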